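Look at what is drawn: `C/[N+:9]([CH2-:5])=[CH:8]\C.CO[CH:2]=[CH2:7]>>CO[C@H:2]1[C@@H:8](C)[N:9](C)[CH2:5][CH2:7]1`. The dipole `[CH2-:5]/[N+:9](C)=[CH:8]/C` has a methyl group on N9 and a methyl group on C8, and its third atom, C5, is a plain methylene end. As drawn, N9 carries the plus charge and C5 the minus charge. The alkene `[CH2:7]=[CH:2]OC` has a methoxy group on C2, and its other carbon, C7, bears two hydrogens. Swap that methoxy group for a methyl group and the other reaction stands on the page: `C/[N+:9]([CH2-:5])=[CH:8]\C.C[CH:2]=[CH2:7]>>C[N:9]1[CH2:5][CH2:7][C@@H:2](C)[C@H:8]1C`. The dipole stays exactly as it was.

Two bonds form, C8-C2 and C5-C7. In the same step C2-C7 drops to a single bond and C8-N9 drops to a single bond, leaving N9 neutral with three carbon neighbours. The product `CO[C@@H:2]1[CH2:7][CH2:5][N:9](C)[C@@H:8]1C` is a five-membered ring with one nitrogen in it. The one change sits on C2, an atom that gains a bond, and C2 is joined in the product to C8, the carbon with the methyl group of the dipole.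

The forecaster reasoned that the filled orbital of this dipole would dominate the interaction with the empty orbital of the alkene. It reasoned that the barrier would hang mainly on how low that empty orbital would sit. The forecaster thought a methyl group would be a weak donor and a methoxy group a much stronger one. The forecaster expected the oxygen lone pair to push the empty orbital higher, and it thought the methoxy alkene would be the poorer partner for this dipole. The forecaster expected the methyl member to have the lower barrier and guessed a definite gap between the two.

Unless something else is named, an energy here is an electronic energy at ωB97M-V/def2-TZVP on geometries from B3LYP-D3(BJ)/def2-SVP in the gas phase and a barrier is counted from the separated molecules. For the pair of barriers, the blind forecast that the methyl member would have the lower barrier holds: the barrier in electronic energy above the separated molecules at ωB97M-V/def2-TZVP//B3LYP-D3(BJ)/def2-SVP in the gas phase for the methyl member, -1.2 kcal/mol, is lower than that for the methoxy member, 1.1 kcal/mol. The blind forecast of 2.0 kcal/mol for the gap by which the methyl member would lie below the other, both barriers taken in electronic energy above the separated molecules at ωB97M-V/def2-TZVP//B3LYP-D3(BJ)/def2-SVP in the gas phase, came out 0.3 kcal/mol too small, which counts as a hit. Going from the methyl member to the methoxy member, the barrier in electronic energy above the separated molecules at ωB97M-V/def2-TZVP//B3LYP-D3(BJ)/def2-SVP in the gas phase of the methoxy member lies 2.3 kcal/mol above that of the methyl member.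

Now to the transition states themselves. Bond orders are Wiberg bond orders in the IAO basis and charges are IAO charges, at B3LYP-D3(BJ)/def2-SVP. What happens on the two alkene carbons, where the swap was made? The place to begin is C2, the carbon that carries the group. The charge on C2 at the transition state of the methyl member, -0.16 e, is more negative than that at the transition state of the methoxy member, 0.01 e. Its neighbour in the alkene comes next, and on that end the charge on C7 at the transition state of the methyl member, -0.32 e, is more positive than that at the transition state of the methoxy member, -0.35 e.

How far have the two new bonds come in each member? C5-C7 and C8-C2 are about equally far along at the transition state of the methoxy member. Turning to the methyl group on C2, C5-C7 and C8-C2 are about equally far along at the transition state of the methyl member. The two members are about the same in the share of its change in bond order that C8-C2 has made, the share of its change in bond order that C5-C7 has made, the charge on C8 and the charge on C5, all at the transition state. As for the position along the path, the transition state is early in both members.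

And where does the step end, once the ring has closed? The reaction energy in electronic energy between the separate, relaxed molecules of the two sides at ωB97M-V/def2-TZVP//B3LYP-D3(BJ)/def2-SVP in the gas phase for the methyl member, -76.8 kcal/mol, is lower than that for the methoxy member, -73.7 kcal/mol. A second pair of barriers closes the account: the barrier in electronic energy above the separated molecules at B3LYP-D3(BJ)/def2-SVP in the gas phase for the methoxy member, -1.9 kcal/mol, is higher than that for the methyl member, -4.0 kcal/mol.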